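The bonds at stake in `C[C@@:7]1(c2cccc(F)c2)[CH:2]=[CH:8][O:6]1>>C/[C:7](c1cccc(F)c1)=[CH:2]/[CH:8]=[O:6]` are four, all among the atoms O6, C7, C2 and C8. O6-C7 breaks. O6-C8 rises to a double bond. C2-C7 rises to a double bond. C8-C2 drops to a single bond. One bond breaks, and no pair of atoms that starts unbonded ends up bonded, so the change is the opening of a ring, and the four atoms end as a chain running O6, C8, C2, C7.

The reactant holds a four-membered ring of O6, C7, C2 and C8. O6 links C7 to C8, while C2 and C8 share the ring's one double bond and each carries one hydrogen. C7 is the saturated ring carbon and carries four different groups: O6, C2, a methyl group and a phenyl ring with fluorine meta to the point of attachment. It is therefore a stereocentre, drawn with one definite configuration.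

Counting electron pairs on the drawn structures takes two pairs: the pair of O6-C7 ends up between O6 and C8, and the pi pair of C8-C2 ends up between C2 and C7. In the product C8 is an aldehyde carbon, double-bonded to O6 and bearing its hydrogen, and C7 is a trigonal carbon double-bonded to C2. The product is thus an unsaturated aldehyde, with its two double bonds joined through C8-C2. C7 has three neighbours in the product, so it is a stereocentre there no longer. Across C2-C7 the drawn product places the methyl group and C8 on opposite sides, and the aryl ring and C8 on the same side. The methyl group and the aryl ring keep their bonds to C7, and the aryl ring's carbons and its fluorine stay outside the list of changing bonds. How high does the saddle point between these two structures stand?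

Energies are electronic, at B3LYP-D3(BJ)/def2-SVP; the barrier is counted from the minimum at the reactant end of the path; each number in a solvent rests on single points at the gas-phase geometries and is set against the gas phase; 0.5 kcal/mol or less counts as about the same. The calculation finds a barrier of 21.8 kcal/mol in the gas phase. The conductor-like model lowers the barrier by 2.3 kcal/mol in acetonitrile and lowers it by 1.2 kcal/mol in toluene. SMD lowers the barrier by 1.8 kcal/mol in acetonitrile and lowers it by 0.9 kcal/mol in toluene. Which of the two continuum models is used, the conductor-like one or SMD, moves the barrier by no more than 0.5 kcal/mol for either solvent. Charges are IAO charges. The labelled atoms are O6, C7, C2 and C8 of the drawn reactant: O6-C7 breaks, O6-C8 and C2-C7 rise to double bonds, and C8-C2 drops to a single bond. The labelled atoms bear 0.24 e more charge, whatever its sign, at the transition state than at the reactant end of the path. In every 100 of the 2,962 steps computed alike whose labelled atoms bear over 0.10 e more charge, signs aside, at the transition state, acetonitrile in the conductor-like model lowers the barrier in 71, raises it in 9 and leaves it about the same in 20: this step belongs to the 71 with the lower barrier; in SMD acetonitrile lowers this step's barrier.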